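Question: what path does the step `C1CC[S:7]C1.C[C:8](=[O:4])[O:1][OH:9]>>C1CC[S:7](=[O:9])C1.C[C:8]([OH:4])=[O:1]` take, and how high is its barrier?

The sulfide `C1CC[S:7]C1` is a saturated ring of five atoms, four carbons and one sulfur. In that ring S7 sits between two methylene groups. In `C[C:8](=[O:4])[O:1][OH:9]` the atom O9 bears H9 and is bound to O1, and O1 is bound to C8. C8 carries a methyl group and the carbonyl oxygen O4. Two bonds are drawn to form, S7-O9 and H9-O4, and two to break, O9-H9 and O9-O1. O1-C8 rises to a double bond and C8-O4 drops to a single bond. As drawn, O9 ends on the sulfur of `[O:9]=[S:7]1CCCC1`, and H9 ends on O4 of `CC(=O)O`.

As drawn, from left to right, this step is an oxidation of a sulfide or thiophene at sulfur by a peracid.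

From the structures one would expect the lone pair on S7 to attack O9 while the weak O9-O1 bond gave way. The forecaster reasoned, mistakenly, that the shift of H9 from O9 to O4 should become favourable only once O9 had gained negative character; it is negative charge on the acceptor O4 that favours the shift. On the forecaster's reasoning, H9 should still sit on O9 at the transition state and hop across afterwards. O9-O1 should thus change before O9-H9. The path should then run in two stages from one saddle point: oxygen transfer, then a proton relay. The forecaster judged the transition state to be central because the peroxide bond would have to be stretched before sulfur could bond. The forecaster assumed that the acyl group on O1 would lower the cost of the barrier.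

Now the path. Barriers are counted from the complex of the two partners; unless something else is named they are given in electronic energy, in the gas phase, at B3LYP-D3(BJ)/def2-SVP. By bond order is meant the Wiberg bond order in the IAO basis, by charge the IAO charge.

Take the atoms S7, O9 and O1. In the calculation, at 23% of the stretch of the path in which the bonds change the electronic energy at B3LYP-D3(BJ)/def2-SVP in the gas phase is 12.2 kcal/mol above the complex of the two partners, with S7-O9 at 2.33 Å (bond order 0.27), H9-O4 at 1.72 Å (0.11), O9-H9 at 0.99 Å (0.74), O9-O1 at 1.67 Å (0.69).

Where does the transition state lie? The transition state lies at 40% of the stretch of the path in which the bonds change. The blind forecast that the transition state would be central does not hold: the four forming and breaking bonds have made 27% of their change in bond order at the transition state, on average: by that measure (under 40% early, over 60% late) it is early; where it lies on the way, in per cent of the stretch, is another measure.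

How high is that saddle point? The calculation gives a barrier of 20.3 kcal/mol in electronic energy above the complex of the two partners at ωB97M-V/def2-TZVP//B3LYP-D3(BJ)/def2-SVP in the gas phase. The path itself carries a barrier of 13.6 kcal/mol in electronic energy above the complex of the two partners at B3LYP-D3(BJ)/def2-SVP in the gas phase. The blind forecast of 12.0 kcal/mol for the barrier in electronic energy above the complex of the two partners at B3LYP-D3(BJ)/def2-SVP in the gas phase lies 1.6 kcal/mol under the calculated value and counts as a hit.

Do the bonds change together or one after the other? The blind forecast that O9-O1 would change before O9-H9 along the path holds: along the path O9-H9 lags behind O9-O1. Along the path S7-O9 changes before O9-H9. For the hydrogen, along the path H9-O4 and O9-H9 change together. O9-O1 is half changed at 41% of the stretch of the path in which the bonds change, and O9-H9 is half changed at 90% of that stretch. On the shape of the whole path, the blind forecast that the path would run in two stages does not hold: the path runs in one stage.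

H9 is the atom to watch next. At 49% of the stretch of the path in which the bonds change the electronic energy at B3LYP-D3(BJ)/def2-SVP in the gas phase is 13.2 kcal/mol above the complex of the two partners, with S7-O9 at 2.07 Å (bond order 0.54), H9-O4 at 1.64 Å (0.16), O9-H9 at 1.01 Å (0.71), O9-O1 at 1.92 Å (0.41). The point at 49% of that stretch is not the path's end: its energy stands 53.7 kcal/mol above the minimum at the product end of the path. The step has a reaction energy in electronic energy between the minima at the two ends of the path at B3LYP-D3(BJ)/def2-SVP in the gas phase that comes to -40.5 kcal/mol. Oxidised sulfur needs a larger basis than def2-SVP. This step's reaction energy is better taken from ωB97M-V/def2-TZVP, which on the same geometries gives -51.7 kcal/mol.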